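Which bonds get made and broken here, by label: `C[C:6]1(C)[C:2](=O)[O:1]N[C:7]1=O>>C[C:6](C)=[C:2]=O.O=[C:7]1N[O:1]1`. The bonds that change in this step: a carbon-oxygen bond forms, a carbon-carbon bond breaks, a carbon-oxygen bond breaks and a carbon-carbon single bond becomes a double bond; the members of its class, steps that start from one molecule, drawn from two public data sets and recomputed here, share this pattern. The class takes in which changing bonds share an atom and leaves out all else in a structure; in size the members go up to 10 non-hydrogen atoms.

C7-O1 is the new bond, C6-C7 and C2-O1 are the two that break, and C6-C2 rises to a double bond. The reactant is one five-membered ring made of C6, C2, O1, a nitrogen and C7. The nitrogen carries one hydrogen and stands between O1 and C7. C6 is a quaternary ring carbon: it bears two methyl groups and is bonded to both C2 and C7. C2 and C7 are both carbonyl carbons, one on each side of C6. C2 has O1 as its other ring neighbour, an ester-type link, while C7 has the nitrogen, an amide-type link. O1 is bonded to C2 and to the nitrogen, giving an oxygen-nitrogen bond inside the ring. At the saddle point C6, C2, O1 and C7 form a ring of four atoms. The one molecule splits into two. One product is dimethylketene, with C2 double-bonded to C6 and to its oxygen. The other holds a new three-membered ring of C7, O1 and the nitrogen, with C7 now bearing O1 and the nitrogen beside its carbonyl oxygen.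

Geometries from B3LYP-D3(BJ)/def2-SVP; on them electronic energies in the gas phase, barriers from the minimum at the reactant end of the path. From B3LYP/def2-SVP to B3LYP-D3(BJ)/def2-SVP this step's barrier goes from 83.3 kcal/mol to 83.6 kcal/mol: by +0.3 kcal/mol. Over 343 steps of the class, computed alike, that change has a median of -0.1 kcal/mol; its middle eight tenths run from -0.8 kcal/mol to +0.4 kcal/mol: this step lies inside that span. The class's median move is small, -0.1 kcal/mol, so it is the allowance that counts; the barrier at B3LYP-D3(BJ)/def2-SVP of a next step computed alike is estimated by its barrier at B3LYP/def2-SVP with the class's median added, give or take 0.7 kcal/mol: of the steps counted, eight of ten or more bear that out. Left as it stands, this step's 83.3 kcal/mol at B3LYP/def2-SVP lies 0.3 kcal/mol from its barrier at B3LYP-D3(BJ)/def2-SVP; once the median is added the distance is 0.4 kcal/mol (the sum: 83.2 kcal/mol): within the allowance; for this one step adding the median widens the miss. This step is one of the 343 steps counted.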